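The reactant `CC[C@@:7]1(C(F)(F)F)[CH2:6][C:5](=O)[O:2]1` is a ring of four atoms. In that ring, C7 carries an ethyl group and a trifluoromethyl group, and its neighbours are O2 and C6. C5 carries the carbonyl oxygen and stands between O2 and C6, while C6 is a methylene carbon.

The step as drawn is `CC[C@@:7]1(C(F)(F)F)[CH2:6][C:5](=O)[O:2]1>>CC[C:7](C(F)(F)F)=[O:2].O=[C:5]=[CH2:6]`. C6-C7 breaks and O2-C5 breaks. C6-C5 rises to a double bond, and C7-O2 rises to a double bond. The ethyl and trifluoromethyl groups stay on C7, and C5 and C6 leave as one two-carbon fragment.

As drawn, from left to right, this step is a [2+2] cycloreversion of a beta-lactone to a ketene and a carbonyl compound.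

How high is the saddle point of this change? Is that height a single number, or does it move with the kind of energy and with the method?

To begin with the height itself: what follows is electronic energy at ωB97M-V/def2-TZVP on geometries from B3LYP-D3(BJ)/def2-SVP in the gas phase wherever nothing else is named, with each barrier counted from the reactant at its lowest located minimum. The calculation finds a barrier in electronic energy above the reactant at its lowest located minimum at ωB97M-V/def2-TZVP//B3LYP-D3(BJ)/def2-SVP in the gas phase that comes to 59.5 kcal/mol.

What happens to that number when vibration enters? Zero-point motion comes in next, and the step then has a barrier in electronic energy with zero-point energy above the reactant at its lowest located minimum at ωB97M-V/def2-TZVP//B3LYP-D3(BJ)/def2-SVP in the gas phase that comes to 56.5 kcal/mol. The next kind of energy brings a barrier in enthalpy above the reactant at its lowest located minimum at ωB97M-V/def2-TZVP//B3LYP-D3(BJ)/def2-SVP in the gas phase that comes to 57.0 kcal/mol. One kind further on, the step stands at a barrier in free energy (harmonic, 1 atm) above the reactant at its lowest located minimum at ωB97M-V/def2-TZVP//B3LYP-D3(BJ)/def2-SVP in the gas phase that comes to 56.1 kcal/mol. The treatment of low modes is the next choice, and it brings a barrier in free energy (low modes after Grimme, 1 atm) above the reactant at its lowest located minimum at ωB97M-V/def2-TZVP//B3LYP-D3(BJ)/def2-SVP in the gas phase that comes to 56.0 kcal/mol.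

What remains is the standard state. The standard state of a free energy for dissolved species is the reference concentration at which each species is taken, in place of a reference pressure. With that reference, the step has a barrier in free energy (harmonic, 1 M) above the reactant at its lowest located minimum at ωB97M-V/def2-TZVP//B3LYP-D3(BJ)/def2-SVP in the gas phase that comes to 56.1 kcal/mol. Low modes and reference concentration applied at once leave a barrier in free energy (low modes after Grimme, 1 M) above the reactant at its lowest located minimum at ωB97M-V/def2-TZVP//B3LYP-D3(BJ)/def2-SVP in the gas phase that comes to 56.0 kcal/mol.

What do other methods give on the very same structures? With the saddle point and the minima on both sides kept as optimised at B3LYP-D3(BJ)/def2-SVP, the barrier in electronic energy above the reactant at its lowest located minimum in the gas phase comes to 56.0 kcal/mol at B3LYP-D3(BJ)/def2-SVP, 56.1 kcal/mol at B3LYP/6-31G(d), 59.7 kcal/mol at M06-2X/6-311+G(d,p), 61.1 kcal/mol at ωB97X-D/def2-TZVP and 59.5 kcal/mol at ωB97M-V/def2-TZVP.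

How does each one stand against the method that produced the geometries? Set against B3LYP-D3(BJ)/def2-SVP, B3LYP/6-31G(d)//B3LYP-D3(BJ)/def2-SVP moves the barrier, counted from the reactant at its lowest located minimum, by 0.2 kcal/mol, which counts as about the same, both in electronic energy in the gas phase. In the next comparison, set against B3LYP-D3(BJ)/def2-SVP, M06-2X/6-311+G(d,p)//B3LYP-D3(BJ)/def2-SVP raises the barrier, counted from the reactant at its lowest located minimum, by 3.8 kcal/mol, both in electronic energy in the gas phase. The last comparison runs the same way: set against B3LYP-D3(BJ)/def2-SVP, ωB97X-D/def2-TZVP//B3LYP-D3(BJ)/def2-SVP raises the barrier, counted from the reactant at its lowest located minimum, by 5.2 kcal/mol, both in electronic energy in the gas phase.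

Where does the step lead? The path ends in the two products, with a reaction energy of 30.5 kcal/mol in electronic energy between the minima at the two ends of the path at ωB97M-V/def2-TZVP//B3LYP-D3(BJ)/def2-SVP in the gas phase. The same path also carries a reaction energy of 28.3 kcal/mol in electronic energy between the minima at the two ends of the path at B3LYP-D3(BJ)/def2-SVP in the gas phase.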